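`O=[C:1]1[CH2:7]/[C:5](=C\OC(F)(F)F)[O:8]1`

Both reactants are lactones with a four-membered ring and an exocyclic double bond. The ring runs C1, C7, C5, O8: C1 is the carbonyl carbon, C7 a methylene, and C5 carries the exocyclic double bond. In `O=[C:1]1[CH2:7]/[C:5](=C\OC(F)(F)F)[O:8]1` the outer end of that double bond bears a trifluoromethoxy group; in `C[Si](C)(C)C/C=[C:5]1\[CH2:7][C:1](=O)[O:8]1` it bears a (trimethylsilyl)methyl group. Nothing else differs. The varied group thus stands on the carbon next to C5, one of the reacting atoms. C7-C5 and C1-O8 break, C7-C1 rises to a double bond, O8-C5 rises to a double bond, and two ketenes leave: the parent one from C1 and C7, and a substituted one from C5 and O8 that keeps the varied group.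

The forecaster reasoned that the barrier would depend on how well the group tolerates sitting on a ketene being born. A (trimethylsilyl)methyl group was thought to be a mild donor that would leave that ketene relaxed. The forecaster argued that three fluorines would deactivate the oxygen of the trifluoromethoxy group as a donor. It reasoned that this electronegative group should raise the energy of the ketene-like transition state. Conjugation with the ring oxygen and the carbonyl should stabilize the trifluoromethoxy reactant as well. The forecaster concluded that the (trimethylsilyl)methyl member would have the lower barrier, and it guessed a size for the gap.

Barriers are counted from the reactant at its lowest located minimum; unless something else is named they are given in electronic energy, in the gas phase, at ωB97M-V/def2-TZVP//B3LYP-D3(BJ)/def2-SVP. The blind forecast that the (trimethylsilyl)methyl member would have the lower barrier does not hold: the barrier in electronic energy above the reactant at its lowest located minimum at ωB97M-V/def2-TZVP//B3LYP-D3(BJ)/def2-SVP in the gas phase for the (trimethylsilyl)methyl member, 52.9 kcal/mol, is higher than that for the trifluoromethoxy member, 44.4 kcal/mol. Now the gap. The blind forecast of 3.0 kcal/mol for the gap by which the (trimethylsilyl)methyl member would lie below the other, both barriers taken in electronic energy above the reactant at its lowest located minimum at ωB97M-V/def2-TZVP//B3LYP-D3(BJ)/def2-SVP in the gas phase, came out 11.5 kcal/mol too large. In the calculation, the barrier in electronic energy above the reactant at its lowest located minimum at ωB97M-V/def2-TZVP//B3LYP-D3(BJ)/def2-SVP in the gas phase of the (trimethylsilyl)methyl member lies 8.5 kcal/mol above that of the trifluoromethoxy member.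

The two saddle points can now be read bond by bond. For these structures, bond orders are Wiberg bond orders in the IAO basis, at B3LYP-D3(BJ)/def2-SVP. The varied group stands next to C5, and the bond to ask about next is C7-C5. The share of its change in bond order that C7-C5 has made at the transition state of the trifluoromethoxy member, 26%, is smaller than that at the transition state of the (trimethylsilyl)methyl member, 33%. Within each member, at the transition state of the trifluoromethoxy member, C1-O8 is further along than C7-C5, and at the transition state of the (trimethylsilyl)methyl member, C7-C5 is less advanced than C1-O8. C1-O8 and the mean of the two breaking bonds come next. The two members are about the same in the mean share of their change in bond order that the two breaking bonds have made and the share of its change in bond order that C1-O8 has made, all at the transition state. How evenly the two bonds change is the following question. The synchronicity at the transition state of the trifluoromethoxy member, 0.47, is smaller than that at the transition state of the (trimethylsilyl)methyl member, 0.55. Along the path, the transition state is central in both members. On the product side, the reaction energy in electronic energy between the separate, relaxed molecules of the two sides at ωB97M-V/def2-TZVP//B3LYP-D3(BJ)/def2-SVP in the gas phase for the trifluoromethoxy member, 35.0 kcal/mol, is higher than that for the (trimethylsilyl)methyl member, 29.9 kcal/mol. Back at the barriers, the barrier in electronic energy above the reactant at its lowest located minimum at B3LYP-D3(BJ)/def2-SVP in the gas phase for the trifluoromethoxy member, 44.1 kcal/mol, is lower than that for the (trimethylsilyl)methyl member, 50.9 kcal/mol.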